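Of the four ways in which `C1CC1/[CH:7]=[CH:3]/[CH:5]=[CH2:6]` can add to `O=C[C:1](Cl)=[CH2:4]`, which one comes to the lowest barrier?

Begin with the atoms. In the diene, C7 carries the cyclopropyl ring, C6 is the methylene end, and C3 and C5 are the inner carbons. In the dienophile, C1 carries both the chlorine and the formyl group, and C4 is the methylene end. A new six-membered ring needs two bonds between these ends, and the ends can pair in two ways. The ortho pairing joins C6 to C4 and C7 to C1: `C1CC1/[CH:7]=[CH:3]/[CH:5]=[CH2:6].O=C[C:1](Cl)=[CH2:4]>>O=C[C@:1]1(Cl)[C@H:7](C2CC2)[CH:3]=[CH:5][CH2:6][CH2:4]1`. The meta pairing joins C6 to C1 and C7 to C4: `C1CC1/[CH:7]=[CH:3]/[CH:5]=[CH2:6].O=C[C:1](Cl)=[CH2:4]>>O=C[C@@:1]1(Cl)[CH2:6][CH:5]=[CH:3][C@@H:7](C2CC2)[CH2:4]1`.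

In both pairings C5-C3 rises to a double bond. C6-C5 drops to a single bond, C3-C7 drops to a single bond, and C4-C1 drops to a single bond.

Each pairing forks once more, by name. With the formyl group as reference, endo has it pointing towards the diene's two inner carbons and exo away from them. Four paths result: endo ortho, exo ortho, endo meta and exo meta. In each, the reacting atoms form a ring of six atoms at the transition state.

What has to be known? For each path, how far apart the new partners still stand at the transition state, how far the two bonds have come, and how high the barrier is from a common zero. Does one new bond run ahead of the other?

How far a bond has changed needs a measure: bond orders are Wiberg bond orders in the IAO basis, at B3LYP-D3(BJ)/def2-SVP.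

Start with endo ortho. The optimised structure has C6-C4 at 1.98 Å and C7-C1 at 2.86 Å at the transition state of the endo ortho path, and there the two forming bonds have made 31% of their change in bond order on average. What does the exo name do to the same pairing? This structure has C6-C4 at 1.98 Å and C7-C1 at 2.89 Å at the transition state of the exo ortho path, and the two forming bonds have made 31% of their change in bond order on average.

Now the other pairing, where C7 meets C4. On the endo meta path the calculation finds C6-C1 at 2.48 Å and C7-C4 at 2.05 Å at the transition state of the endo meta path, and the two forming bonds have made 36% of their change in bond order on average. The exo meta path has C6-C1 at 2.46 Å and C7-C4 at 2.06 Å at the transition state of the exo meta path, and the two forming bonds have made 36% of their change in bond order on average.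

For the energies that come now, unless the sentence names something else, read every energy as electronic energy at ωB97M-V/def2-TZVP on geometries from B3LYP-D3(BJ)/def2-SVP in the gas phase and every barrier as measured from the separated molecules. How high is each transition state? The calculation sets the four paths in rising order of the barrier in electronic energy above the separated molecules at ωB97M-V/def2-TZVP//B3LYP-D3(BJ)/def2-SVP in the gas phase: the endo ortho path, 13.3 kcal/mol; the exo ortho path, 14.4 kcal/mol; the endo meta path, 15.6 kcal/mol, and the exo meta path, 16.3 kcal/mol, about the same.

Within the ortho pairing, endo and exo can now be set side by side: the endo ortho path is favoured over the exo ortho path, of the paths computed. In numbers, the barrier in electronic energy above the separated molecules at ωB97M-V/def2-TZVP//B3LYP-D3(BJ)/def2-SVP in the gas phase of the endo ortho path lies 1.1 kcal/mol below that of the exo ortho path. Across the pairings, the barrier in electronic energy above the separated molecules at ωB97M-V/def2-TZVP//B3LYP-D3(BJ)/def2-SVP in the gas phase of the endo ortho path lies 2.3 kcal/mol below that of the endo meta path. For the fourth path, the barrier in electronic energy above the separated molecules at ωB97M-V/def2-TZVP//B3LYP-D3(BJ)/def2-SVP in the gas phase of the endo ortho path lies 3.0 kcal/mol below that of the exo meta path.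

What sets the transition states apart? Take the two new bonds of each path in turn. On the ortho side, at the transition state of the endo ortho path, C6-C4 is further along than C7-C1, and at the transition state of the exo ortho path, C6-C4 is further along than C7-C1. On the meta side, at the transition state of the endo meta path, C6-C1 is less advanced than C7-C4, and at the transition state of the exo meta path, C7-C4 is further along than C6-C1.

How even is that balance? For a number on it, in rising order of the synchronicity at the transition state: the exo ortho path, 0.40, and the endo ortho path, 0.43, about the same; the endo meta path, 0.67, and the exo meta path, 0.70, about the same.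

Where along the way do these structures stand? The transition state is early in all four paths.

Do the products set the paths apart as well? In rising order of the reaction energy in electronic energy between the separate, relaxed molecules of the two sides at ωB97M-V/def2-TZVP//B3LYP-D3(BJ)/def2-SVP in the gas phase: the endo meta path, -46.9 kcal/mol, and the exo meta path, -46.9 kcal/mol, and the exo ortho path, -46.5 kcal/mol, and the endo ortho path, -46.4 kcal/mol, about the same.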